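`NO[C:2](N)=[O:4].[CH3:5][CH2:1][OH:8]`

O8-C2 and H5-O4 have to form, while C5-H5 and C1-O8 have to break. In plain bench words: `[CH3:5][CH2:1][OH:8]` hands its oxygen O8 to C2 of `NO[C:2](N)=[O:4]`, and its hydrogen H5 goes from C5 to O4. C2-O4 drops to a single bond and C1-C5 rises to a double bond. What comes out is `[CH2:5]=[CH2:1]` and `NO[C:2](N)([OH:4])[OH:8]`, where C2 ends up carrying three oxygens and one nitrogen. At the saddle point the reacting atoms form a ring of six atoms: C1, O8, C2, O4, H5 and C5.

The saddle point and the minima on both sides were optimised at B3LYP-D3(BJ)/def2-SVP. Every other level used here is a single point on those structures. A barrier in a paper is always a barrier at some level, so I read each figure with its level attached. How high is this saddle point? What does the whole exchange cost? And how far do those figures differ from one level to the next?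

Unless something else is named, an energy here is an electronic energy at B3LYP-D3(BJ)/def2-SVP in the gas phase, and a barrier is counted from the separated molecules. The starting figure for this step is a 63.2 kcal/mol barrier in electronic energy above the separated molecules at B3LYP-D3(BJ)/def2-SVP in the gas phase. For the whole exchange, the calculation finds a reaction energy in electronic energy between the separate, relaxed molecules of the two sides at B3LYP-D3(BJ)/def2-SVP in the gas phase that comes to 24.3 kcal/mol.

Take first the level that keeps the basis set. The step now has a 68.3 kcal/mol barrier in electronic energy above the separated molecules at B3LYP/def2-SVP//B3LYP-D3(BJ)/def2-SVP in the gas phase. The whole exchange comes with a reaction energy in electronic energy between the separate, relaxed molecules of the two sides at B3LYP/def2-SVP//B3LYP-D3(BJ)/def2-SVP in the gas phase that comes to 24.9 kcal/mol. In electronic energy in the gas phase, the change from B3LYP-D3(BJ)/def2-SVP to B3LYP/def2-SVP//B3LYP-D3(BJ)/def2-SVP raises the barrier, counted from the separated molecules, by 5.1 kcal/mol.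

Two levels with another basis set remain, taken one functional after the other. The first of them yields a 70.1 kcal/mol barrier in electronic energy above the separated molecules at M06-2X/def2-TZVP//B3LYP-D3(BJ)/def2-SVP in the gas phase. Its figure for the whole exchange is a reaction energy in electronic energy between the separate, relaxed molecules of the two sides at M06-2X/def2-TZVP//B3LYP-D3(BJ)/def2-SVP in the gas phase that comes to 21.4 kcal/mol. In electronic energy in the gas phase, the change from B3LYP-D3(BJ)/def2-SVP to M06-2X/def2-TZVP//B3LYP-D3(BJ)/def2-SVP raises the barrier, counted from the separated molecules, by 6.9 kcal/mol.

The last level yields a 68.4 kcal/mol barrier in electronic energy above the separated molecules at ωB97M-V/def2-TZVP//B3LYP-D3(BJ)/def2-SVP in the gas phase. For the whole exchange, the computed figure is a reaction energy in electronic energy between the separate, relaxed molecules of the two sides at ωB97M-V/def2-TZVP//B3LYP-D3(BJ)/def2-SVP in the gas phase that comes to 21.7 kcal/mol. In electronic energy in the gas phase, the change from B3LYP-D3(BJ)/def2-SVP to ωB97M-V/def2-TZVP//B3LYP-D3(BJ)/def2-SVP raises the barrier, counted from the separated molecules, by 5.2 kcal/mol.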